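Student: How high is the barrier of this step, when one saddle point can be quoted as several different numbers?

Tutor: Let us begin with the drawing, `[N-:5]=[N+:6]=[O:1].COC(OC)/[CH:3]=[CH:4]\C>>COC(OC)[C@H:3]1[O:1][N:6]=[N:5][C@H:4]1C`. On the alkene, C3 carries a carbon with two methoxy groups and C4 carries a methyl group. Each of these two carbons also keeps one hydrogen. In the other molecule N6 stands in the middle, with O1 at one end and N5 at the other. N6 bears the formal positive charge and N5 the formal negative charge. The new bonds are O1-C3 and N5-C4. C3-C4 drops to a single bond, and so does O1-N6. The product has a ring of five atoms: O1, N6, N5, C4 and C3.

As drawn, from left to right, this step is a 1,3-dipolar cycloaddition of nitrous oxide to an alkene.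

What would one expect from these structures? The forecaster reasoned that this dipole was a poor one. It reasoned that both ends were electronegative and that the dipole would be stiff and hard to bend. The forecaster expected a large gap between its frontier orbitals. It thought that bending would cost a great deal of distortion energy. The forecaster judged that this cost would dominate the barrier. It argued that neither substituent would push the frontier orbital match strongly in either direction.

The forecaster reasoned that trading two pi bonds for two sigma bonds would normally release energy. It expected the ring and its weak oxygen-nitrogen bond to give part of that back. The dipole should also give up some of the stabilization of its linear form. The forecaster concluded that the step would still run downhill.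

Let us fix our footing first: the setting, unless another is named: electronic energy, ωB97M-V/def2-TZVP//B3LYP-D3(BJ)/def2-SVP, the gas phase, with a barrier measured from the separated molecules. The calculation arrives at a barrier of 28.1 kcal/mol at ωB97M-V/def2-TZVP//B3LYP-D3(BJ)/def2-SVP in the gas phase, in electronic energy, above the separated molecules. The blind forecast of 31.0 kcal/mol for the barrier in electronic energy above the separated molecules at ωB97M-V/def2-TZVP//B3LYP-D3(BJ)/def2-SVP in the gas phase proved 2.9 kcal/mol too high.

The saddle point stays one structure from here on, and what varies next is how its energy is counted. Hold the geometries still and ask the other levels: the barrier in electronic energy above the separated molecules in the gas phase, always with the saddle point and the minima on both sides as optimised at B3LYP-D3(BJ)/def2-SVP, comes to 22.9 kcal/mol at B3LYP-D3(BJ)/def2-SVP, 30.8 kcal/mol at M06-2X/def2-TZVP, 23.6 kcal/mol at PBE0-D3(BJ)/def2-SVP, 26.1 kcal/mol at PBE0-D3(BJ)/def2-TZVP and 28.1 kcal/mol at ωB97M-V/def2-TZVP. Going through them one at a time, with B3LYP-D3(BJ)/def2-SVP as the reference, M06-2X/def2-TZVP//B3LYP-D3(BJ)/def2-SVP gives a barrier, counted from the separated molecules, that is 7.9 kcal/mol higher, in electronic energy in the gas phase. Next, with B3LYP-D3(BJ)/def2-SVP as the reference, PBE0-D3(BJ)/def2-SVP//B3LYP-D3(BJ)/def2-SVP moves the barrier, counted from the separated molecules, by no more than 0.7 kcal/mol, in electronic energy in the gas phase: the two values count as about the same. Then with B3LYP-D3(BJ)/def2-SVP as the reference, PBE0-D3(BJ)/def2-TZVP//B3LYP-D3(BJ)/def2-SVP gives a barrier, counted from the separated molecules, that is 3.2 kcal/mol higher, in electronic energy in the gas phase.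

The last variation is what surrounds the molecules. At B3LYP-D3(BJ)/def2-SVP, in electronic energy, a conductor-like polarizable continuum model of acetonitrile in place of the gas phase moves the barrier, counted from the separated molecules, by 0.3 kcal/mol: the two values count as about the same. Alongside that, at B3LYP-D3(BJ)/def2-SVP, in electronic energy, the SMD (solvation model based on density) continuum model of acetonitrile in place of the gas phase lowers the barrier, counted from the separated molecules, by 1.2 kcal/mol. Turning to the second solvent, at B3LYP-D3(BJ)/def2-SVP, in electronic energy, a conductor-like polarizable continuum model of toluene in place of the gas phase moves the barrier, counted from the separated molecules, by 0.2 kcal/mol: the two values count as about the same. Finally, at B3LYP-D3(BJ)/def2-SVP, in electronic energy, the SMD (solvation model based on density) continuum model of toluene in place of the gas phase moves the barrier, counted from the separated molecules, by 0.5 kcal/mol: the two values count as about the same.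

Where does the step lead? The path ends with a -6.9 kcal/mol reaction energy at ωB97M-V/def2-TZVP//B3LYP-D3(BJ)/def2-SVP in the gas phase, in electronic energy, between the minima at the two ends of the path. It shows a -0.6 kcal/mol reaction energy at B3LYP-D3(BJ)/def2-SVP in the gas phase, in electronic energy, between the minima at the two ends of the path. The calculation adds a -15.5 kcal/mol reaction energy at ωB97M-V/def2-TZVP//B3LYP-D3(BJ)/def2-SVP in the gas phase, in electronic energy, between the separate, relaxed molecules of the two sides. The blind forecast of -14.0 kcal/mol for the reaction energy in electronic energy between the separate, relaxed molecules of the two sides at ωB97M-V/def2-TZVP//B3LYP-D3(BJ)/def2-SVP in the gas phase proved 1.5 kcal/mol too high, which counts as a hit.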